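How high is the barrier of this step, and which of the numbers quoted for it is the barrier?

Look first at the structures as drawn: `FC(F)(F)C(F)(F)[c:10]1[cH:9]cc[c:11]([O:6][CH2:2][CH:7]=[CH2:8])[cH:1]1>>FC(F)(F)C(F)(F)[C:10]1=[CH:9]C=C[C:11](=[O:6])[C@@H:1]1[CH2:8][CH:7]=[CH2:2]`. On the left, the ring carbon C11 carries the oxygen O6, and O6 carries the allyl group through its methylene end C2. The neighbouring ring carbon C1 bears a hydrogen and stands between C11 and C10. C10 carries the pentafluoroethyl group, so that group sits right next to a reacting atom. Reading across, C1-C8 forms and O6-C2 breaks in the same step. C7-C8 drops to a single bond, and C2-C7 rises to a double bond. C11-O6 rises to a double bond as well, and the ring on the right is no longer drawn as a benzene ring. The step drawn here, read from left to right, is a Claisen-type [3,3]-sigmatropic rearrangement of an allyl vinyl or allyl aryl ether, sulfide or amine. At the transition state six of the labelled atoms form a ring, in a boat shape.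

The forecaster reasoned that the boat should suffer from eclipsing and from poorer overlap in the new bond. It reasoned that the pentafluoroethyl group should hinder the approach of C8 to C1. It argued that the same group should thin the electron density at C1 and raise the barrier further. It concluded that the step should be endothermic because the ring would lose its aromatic stabilization and gain only a carbonyl. The forecaster judged that the pentafluoroethyl group would make the product costlier still.

Now we need a number, and a convention to go with it. Energies are given in electronic energy at ωB97M-V/def2-TZVP//B3LYP-D3(BJ)/def2-SVP in the gas phase and a barrier is counted from the reactant at its lowest located minimum, unless something else is named. The calculation gives the step a barrier that comes to 44.4 kcal/mol in electronic energy above the reactant at its lowest located minimum at ωB97M-V/def2-TZVP//B3LYP-D3(BJ)/def2-SVP in the gas phase. The blind forecast of 37.0 kcal/mol for the barrier in electronic energy above the reactant at its lowest located minimum at ωB97M-V/def2-TZVP//B3LYP-D3(BJ)/def2-SVP in the gas phase lies 7.4 kcal/mol under the calculated value.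

That is one barrier, and the same saddle point carries others. Zero-point energy is the next kind, and with it the step has a barrier that comes to 42.6 kcal/mol in electronic energy with zero-point energy above the reactant at its lowest located minimum at ωB97M-V/def2-TZVP//B3LYP-D3(BJ)/def2-SVP in the gas phase. The enthalpy of activation is the enthalpy of the transition state minus that of the reactant, where enthalpy means electronic energy plus zero-point energy, thermal energy and the pressure-volume term. For this saddle point we find a barrier that comes to 42.4 kcal/mol in enthalpy above the reactant at its lowest located minimum at ωB97M-V/def2-TZVP//B3LYP-D3(BJ)/def2-SVP in the gas phase.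

Free energy comes in four forms here. The first form has a barrier that comes to 43.8 kcal/mol in free energy (harmonic, 1 atm) above the reactant at its lowest located minimum at ωB97M-V/def2-TZVP//B3LYP-D3(BJ)/def2-SVP in the gas phase. A change of standard state gives a barrier that comes to 43.8 kcal/mol in free energy (harmonic, 1 M) above the reactant at its lowest located minimum at ωB97M-V/def2-TZVP//B3LYP-D3(BJ)/def2-SVP in the gas phase. A new treatment of the low modes gives a barrier that comes to 43.2 kcal/mol in free energy (low modes after Grimme, 1 atm) above the reactant at its lowest located minimum at ωB97M-V/def2-TZVP//B3LYP-D3(BJ)/def2-SVP in the gas phase. That treatment at the other standard state gives a barrier that comes to 43.2 kcal/mol in free energy (low modes after Grimme, 1 M) above the reactant at its lowest located minimum at ωB97M-V/def2-TZVP//B3LYP-D3(BJ)/def2-SVP in the gas phase.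

Now keep the geometries and change the method that prices them. On the geometries optimised at B3LYP-D3(BJ)/def2-SVP, the saddle point's and those of the minima on both sides, the barrier in electronic energy above the reactant at its lowest located minimum in the gas phase comes to 36.8 kcal/mol at B3LYP-D3(BJ)/def2-SVP, 35.5 kcal/mol at B3LYP-D3(BJ)/def2-TZVP, 45.8 kcal/mol at M06-2X/def2-TZVP, 40.7 kcal/mol at PBE0-D3(BJ)/def2-SVP and 44.4 kcal/mol at ωB97M-V/def2-TZVP. Take each level in turn against the one that built the geometries. To begin, with B3LYP-D3(BJ)/def2-SVP as the reference, B3LYP-D3(BJ)/def2-TZVP//B3LYP-D3(BJ)/def2-SVP gives a barrier, counted from the reactant at its lowest located minimum, that is 1.3 kcal/mol lower, in electronic energy in the gas phase. Next, with B3LYP-D3(BJ)/def2-SVP as the reference, PBE0-D3(BJ)/def2-SVP//B3LYP-D3(BJ)/def2-SVP gives a barrier, counted from the reactant at its lowest located minimum, that is 3.9 kcal/mol higher, in electronic energy in the gas phase. Then with B3LYP-D3(BJ)/def2-SVP as the reference, M06-2X/def2-TZVP//B3LYP-D3(BJ)/def2-SVP gives a barrier, counted from the reactant at its lowest located minimum, that is 9.0 kcal/mol higher, in electronic energy in the gas phase.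

Where does the step lead? The path closes with a reaction energy that comes to 12.5 kcal/mol in electronic energy between the minima at the two ends of the path at ωB97M-V/def2-TZVP//B3LYP-D3(BJ)/def2-SVP in the gas phase. The calculation also holds a reaction energy that comes to 13.4 kcal/mol in electronic energy between the minima at the two ends of the path at B3LYP-D3(BJ)/def2-SVP in the gas phase. The same step carries a reaction energy that comes to 11.7 kcal/mol in electronic energy between the reactant and the product, each at its lowest located minimum at ωB97M-V/def2-TZVP//B3LYP-D3(BJ)/def2-SVP in the gas phase. The blind forecast of 9.0 kcal/mol for the reaction energy in electronic energy between the reactant and the product, each at its lowest located minimum at ωB97M-V/def2-TZVP//B3LYP-D3(BJ)/def2-SVP in the gas phase lies 2.7 kcal/mol under the calculated value.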